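I start from the drawing: `c1ccc([N+:5](=[CH2:2])[O-:8])cc1.CS(=O)(=O)[C:6]#[N:9]>>CS(=O)(=O)[C:6]1=[N:9][CH2:2][N:5](c2ccccc2)[O:8]1`. Two bonds have to form, C2-N9 and O8-C6. Nothing breaks as drawn. C2-N5 drops to a single bond. N9-C6 is triple on the left and double on the right. As drawn, from left to right, this step is a 1,3-dipolar cycloaddition of a nitrone to a nitrile. I name the players next: partner A is `[CH2:2]=[N+:5]([O-:8])c1ccccc1`, which bears C2, N5 and O8, and partner B is `CS(=O)(=O)[C:6]#[N:9]`, which bears C6 and N9.

What sits on the reacting atoms? N5 carries the phenyl ring and a formal positive charge. O8 carries the formal negative charge. C2 is a methylene end. C6 bears the sulfonyl group with its methyl, and N9 bears no group at all. The product ring has five atoms: C6, N9, C2, N5 and O8.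

That leaves me with open questions. How long are the new bonds at the transition state? Which partner gives electrons? What does the bending cost? How high is the barrier, and where does the step end?

I take the geometry now. The optimised structure has 2.12 Å for C2-N9 and 1.80 Å for O8-C6 at the transition state. For comparison, I look at the finished ring, with C2-N9 measuring 1.46 Å at the product end of the path and O8-C6 measuring 1.36 Å.

Next I want bond orders. The charges are IAO charges and the bond orders are of Wiberg's kind, in the IAO basis, at B3LYP-D3(BJ)/def2-SVP. I read a bond order of 0.36 for C2-N9 at the transition state and a bond order of 0.47 for O8-C6. For the bonds already present I read a bond order of 1.41 for C2-N5, a bond order of 2.42 for N9-C6 and a bond order of 1.11 for N5-O8.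

How far along the path am I? On average the two forming bonds stand at 39% of their change in bond order. I can place the saddle point now: the transition state is early. I also note a synchronicity of 0.89 at the transition state, and the path has a single stage.

Now the electrons. Which way do they go? Partner A has given up 0.15 e of charge at the transition state, and partner B has taken up 0.15 e of charge at the transition state. I check that direction against the frontier orbitals: the gap from the HOMO of partner A to the LUMO of partner B at B3LYP-D3(BJ)/def2-SVP, 4.9 eV, is smaller than the gap from the HOMO of partner B to the LUMO of partner A at B3LYP-D3(BJ)/def2-SVP, 7.7 eV.

Energies come next. Energies are given in electronic energy with zero-point energy at M06-2X/def2-TZVP//B3LYP-D3(BJ)/def2-SVP in the gas phase, unless something else is named, and a barrier is counted from the separated molecules. What does it cost to bend each partner into shape? In the calculation, the electronic distortion energy of partner B at B3LYP-D3(BJ)/def2-SVP in the gas phase, 7.8 kcal/mol, is smaller than that of partner A, 15.9 kcal/mol. What do the two bent partners get back from each other? I find an electronic interaction energy of -29.0 kcal/mol between the two distorted partners at the transition state at B3LYP-D3(BJ)/def2-SVP in the gas phase.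

I come to the height of the step. The computed climb is a barrier of 3.3 kcal/mol in electronic energy with zero-point energy above the separated molecules at M06-2X/def2-TZVP//B3LYP-D3(BJ)/def2-SVP in the gas phase.

Where does the step end? The ring closes with a reaction energy of -32.4 kcal/mol in electronic energy with zero-point energy between the separate, relaxed molecules of the two sides at M06-2X/def2-TZVP//B3LYP-D3(BJ)/def2-SVP in the gas phase.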